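Start with the groups around the reacting atoms in `Br[c:3]1[cH:9][cH:7]o[cH:1]1.c1coc([C:5](c2ccco2)=[S:4])c1>>Br[C:3]1=[CH:9][C@H:7]2O[C@@H:1]1[C:5](c1ccco1)(c1ccco1)[S:4]2`. The step drawn here, read from left to right, is a hetero-Diels-Alder reaction of a diene with a thiocarbonyl compound. The diene partner, `Br[c:3]1[cH:9][cH:7]o[cH:1]1`, is a furan with a bromine atom on C3. C1 and C7 are the two ring carbons flanking the ring oxygen, each bearing one hydrogen, and these are the reacting carbons of the diene. C1 lies next to the bromine-bearing C3, while C7 lies next to C9, which carries only hydrogen. The other partner, `[S:4]=[C:5](c1ccco1)c1ccco1`, is a thiocarbonyl compound: C5 is double-bonded to the sulfur S4 and carries two furan rings, each attached through a carbon next to its ring oxygen. Two bonds are new on the product side: C1-C5 forms between a diene end and the thiocarbonyl carbon, and C7-S4 forms between the other diene end and sulfur. C5-S4 drops to a single bond. C1-C3 and C9-C7 each drop to a single bond, and C3-C9 rises to a double bond. The product, `Br[C:3]1=[CH:9][C@H:7]2O[C@@H:1]1[C:5](c1ccco1)(c1ccco1)[S:4]2`, is one molecule, a bridged bicycle. Its sulfur-containing ring has six members, and the oxygen atom of the former furan spans that ring as a one-atom bridge. In the product, bromine stands on an alkene carbon, S4 is a thioether sulfur, and C1 and C7 are drawn as stereocentres. Both reaction energies are differences between the separate, relaxed molecules of the two sides, product side less reactant side; everything here is at B3LYP-D3(BJ)/def2-SVP in the gas phase, the geometries and harmonic frequencies too; throughout this class two molecules become one. The electronic reaction energy of this step, -0.7 kcal/mol, becomes 1.4 kcal/mol with zero-point energy: the correction amounts to +2.1 kcal/mol. Zero-point energy is what vibrations hold even at absolute zero, and the correction is its change from the reactant side to the product side; where two molecules join, part of their translation and rotation turns into new vibrations, which add to the product side's zero-point energy. Taking every class together, over 30,156 computed steps in which two molecules become one, none larger than 28 non-hydrogen atoms, the corrections have +4.5 kcal/mol as their median, and four in five of them lie from +3.4 kcal/mol to +5.6 kcal/mol; for a similar step of a class not counted here the rule by the count of molecules says: add 4.5 kcal/mol to its electronic reaction energy; margin 1.1 kcal/mol. That count is mostly of cycloadditions, though, and a whole class of any kind can lie outside its margin. +3.9 kcal/mol is the median correction of 160 counted steps of this one class; four in five of them lie from +3.1 kcal/mol to +4.7 kcal/mol; this step lies under that range. The class's own rule puts the reaction energy with zero-point energy of a further step of the class at its electronic reaction energy plus 3.9 kcal/mol, margin 0.8 kcal/mol, and at least four in five of the counted corrections lie that near the median; both margins are on the correction between the two kinds of energy, neither on the level's own error. Worked on this step, the rule by the count of molecules gives 3.8 kcal/mol; the calculation has 1.4 kcal/mol; the two lie 2.4 kcal/mol apart, outside the count's margin of 1.1 kcal/mol. The class's rule, worked likewise: -0.7 kcal/mol plus 3.9 kcal/mol gives 3.2 kcal/mol, and that lies 1.8 kcal/mol from the computed 1.4 kcal/mol, outside the class's margin of 0.8 kcal/mol; on this step the class's rule is the closer of the two. This step's electronic reaction energy is better taken from ωB97M-V/def2-TZVP, which on the same geometries gives -9.1 kcal/mol. With zero-point energy that makes -7.0 kcal/mol, which is downhill, not uphill.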